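`[CH:2]#[N+:6][S-:3].C[C:5](C)=[CH:8]c1ccc(Br)cc1`

The bonds to follow, by label, are C2-C8, S3-C5, C2-N6 and C8-C5, in `[CH:2]#[N+:6][S-:3].C[C:5](C)=[CH:8]c1ccc(Br)cc1>>C[C:5]1(C)[S:3][N:6]=[CH:2][C@H:8]1c1ccc(Br)cc1`.

As drawn, from left to right, this step is a 1,3-dipolar cycloaddition of a nitrile sulfide to an alkene.

One molecule is the nitrile sulfide, a chain of three heavy atoms. C2 bears one hydrogen and is triple-bonded to N6, and N6 is singly bonded to the terminal S3. As drawn, N6 carries a formal positive charge and S3 a formal negative charge, so the two ends of the chain are C2 and S3, with N6 between them.

The other molecule is an alkene with three substituents on its double bond, which joins C5 and C8. C5 carries two methyl groups and no hydrogen. C8 carries one hydrogen and a para-bromophenyl group, a benzene ring with the bromine opposite the point of attachment. Neither the benzene ring nor its bromine takes part in any bond change as drawn.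

The ends of the chain are joined to the ends of the alkene. C2 bonds to C8, the carbon with the aryl group, and S3 bonds to C5, the carbon with the two methyl groups. Two bonds form, C2-C8 and S3-C5. C2-N6 is a triple bond on the left of the arrow and a double bond on the right. C8-C5 drops to a single bond.

The product has a new five-membered ring, with sulfur, nitrogen and three carbons in it, and it is drawn with no formal charges. S3 now bears C5 as well as N6, C5 bears S3 and its two methyl groups, and C8 is a stereocentre, drawn as one configuration, with its hydrogen, its aryl group and the new bond to C2.

In this class two molecules meet at the saddle point; level, geometries and harmonic frequencies: B3LYP-D3(BJ)/def2-SVP; ideal gases, 298.15 K, 1 atm each; barriers count from the separated molecules. Added here are the changes in zero-point energy and thermal enthalpy and the entropy term, which is minus the temperature times the change in entropy. In electronic energy 5.2 kcal/mol, in free energy 17.5 kcal/mol: this reaction's correction comes to +12.3 kcal/mol. By itself the entropy term is +11.9 kcal/mol: two molecules that moved freely are one unit at the saddle point, and that motion is now vibration. Four in five of 491 counted reactions of the class show a correction from +12.2 kcal/mol to +14.8 kcal/mol, median +13.3 kcal/mol; here it lies inside that range. What to try on a further reaction of the class: add 13.3 kcal/mol, allow a margin of 1.5 kcal/mol; at least four cases in five stayed inside that. This reaction's own sum, 18.5 kcal/mol, misses the computed 17.5 kcal/mol by 1.0 kcal/mol: inside the margin.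

How often such an estimate holds was counted on some computed cases of the class; for further cases it may hold less often.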